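`FC(F)(F)/[CH:5]=[CH:9]/[CH2:4][Si:3](F)(F)F`

What does replacing the 4-methylphenyl group on C5 with a trifluoromethyl group do to the barrier and the transition state of the silicon shift from C4 to C5?

The trifluoromethyl member is drawn as `FC(F)(F)/[CH:5]=[CH:9]/[CH2:4][Si:3](F)(F)F>>FC(F)(F)[C@@H:5]([CH:9]=[CH2:4])[Si:3](F)(F)F`, and the 4-methylphenyl member as `Cc1ccc(/[CH:5]=[CH:9]/[CH2:4][Si:3](F)(F)F)cc1>>Cc1ccc([C@H:5]([CH:9]=[CH2:4])[Si:3](F)(F)F)cc1`. In both molecules, Si3 carries three fluorine atoms, and C4, C9 and C5 make up a chain of three carbons. Si3 is bonded to C4 in the reactant and to C5 in the product, moving from one end of the chain to the other. Si3-C5 forms, Si3-C4 breaks, C4-C9 rises to a double bond and C9-C5 drops to a single bond. The varied group stands directly on C5, an atom that gains a bond. The two molecules differ in nothing else.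

Two questions are open. What happens to the barrier when this one group is exchanged? And how do the forming and breaking bonds stand at each saddle point?

Unless something else is named, an energy here is an electronic energy at ωB97M-V/def2-TZVP on geometries from B3LYP-D3(BJ)/def2-SVP in the gas phase, and a barrier is counted from the minimum at the reactant end of the path. For the barrier, going from the 4-methylphenyl member to the trifluoromethyl member lowers the barrier in electronic energy above the minimum at the reactant end of the path at ωB97M-V/def2-TZVP//B3LYP-D3(BJ)/def2-SVP in the gas phase by 1.1 kcal/mol, from 47.5 kcal/mol to 46.4 kcal/mol.

Now the transition states. Bond orders are Wiberg bond orders in the IAO basis, at B3LYP-D3(BJ)/def2-SVP. Where on the path does each saddle point stand? The transition state is central in both members. The exchanged group sits on C5, and the next bond to ask about is Si3-C5, with Si3-C4 then beside it. How long are these two bonds in the trifluoromethyl member? Si3-C5 at the transition state of the trifluoromethyl member, 2.17 Å, and Si3-C4, 2.19 Å, are about the same. Which of them has come further? At the transition state of the trifluoromethyl member, Si3-C4 is further along than Si3-C5. The other member gives its own answer: Si3-C4 is further along than Si3-C5 at the transition state of the 4-methylphenyl member. Set side by side, the two members are about the same in the Si3-C5 distance, the Si3-C4 distance, the share of its change in bond order that Si3-C5 has made and the share of its change in bond order that Si3-C4 has made, all at the transition state.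

Where does the step end? The reaction energy in electronic energy between the minima at the two ends of the path at ωB97M-V/def2-TZVP//B3LYP-D3(BJ)/def2-SVP in the gas phase for the trifluoromethyl member, 3.1 kcal/mol, is lower than that for the 4-methylphenyl member, 5.3 kcal/mol.

One more look at the barriers, now with the method used for the geometries. The 4-methylphenyl member has a barrier for the 4-methylphenyl member of 47.2 kcal/mol in electronic energy above the minimum at the reactant end of the path at B3LYP-D3(BJ)/def2-SVP in the gas phase. The trifluoromethyl member has a barrier for the trifluoromethyl member of 46.4 kcal/mol in electronic energy above the minimum at the reactant end of the path at B3LYP-D3(BJ)/def2-SVP in the gas phase.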